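Notes to self on the formate elimination from `O=COC1CC1`, labelled `C1[CH2:6][CH:5]1[O:9][CH:7]=[O:4]`. Reading the drawing: C5 is a ring carbon of the cyclopropane and carries the ester oxygen O9. O9 is joined to the formyl carbon C7, and C7 bears the carbonyl oxygen O4. Next to C5 in the three-membered ring sits C6, which carries H6. The third ring carbon is a methylene and takes no part.

The products are `[CH:5]1=[CH:6]C1` and `[O:9]=[CH:7][OH:4]`, so the bookkeeping is quick. C6-H6 breaks and O9-C5 breaks. O4-H6 forms, which puts the hydrogen on what was the carbonyl oxygen. C5-C6 rises to a double bond inside the small ring. In the formate part, C7-O9 rises to a double bond and O4-C7 drops to a single bond, so the two oxygens swap roles. Counting round H6, C6, C5, O9, C7, O4, the reacting atoms form a ring of six atoms at the saddle point.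

Questions to carry forward: how high is the climb to that saddle point, how does the energy of the two products compare with the ester, and how much does each number move when the level is changed on the same set of optimised structures?

Convention for these notes: the level is B3LYP-D3(BJ)/def2-SVP in the gas phase and the energies are given in electronic energy, unless something else is named; a barrier is counted from the minimum at the reactant end of the path.

Starting with the geometry's own level, the calculation gives a barrier of 58.3 kcal/mol in electronic energy above the minimum at the reactant end of the path at B3LYP-D3(BJ)/def2-SVP in the gas phase. For the far end of the path it gives a reaction energy of 35.7 kcal/mol in electronic energy between the minima at the two ends of the path at B3LYP-D3(BJ)/def2-SVP in the gas phase.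

Next, the same functional with the dispersion term taken off. The calculation gives a barrier of 58.7 kcal/mol in electronic energy above the minimum at the reactant end of the path at B3LYP/def2-SVP//B3LYP-D3(BJ)/def2-SVP in the gas phase. On what the term itself does here: at B3LYP-D3(BJ)/def2-SVP, in electronic energy, the D3(BJ) dispersion term moves the barrier, counted from the minimum at the reactant end of the path, by 0.5 kcal/mol, which counts as about the same. The product side comes out as a reaction energy of 34.4 kcal/mol in electronic energy between the minima at the two ends of the path at B3LYP/def2-SVP//B3LYP-D3(BJ)/def2-SVP in the gas phase.

Then the other functional with the other basis set. The calculation gives a barrier of 61.4 kcal/mol in electronic energy above the minimum at the reactant end of the path at ωB97M-V/def2-TZVP//B3LYP-D3(BJ)/def2-SVP in the gas phase. Alongside it stands a reaction energy of 34.6 kcal/mol in electronic energy between the minima at the two ends of the path at ωB97M-V/def2-TZVP//B3LYP-D3(BJ)/def2-SVP in the gas phase. As for the shift against the geometry's own level, going from B3LYP-D3(BJ)/def2-SVP to ωB97M-V/def2-TZVP//B3LYP-D3(BJ)/def2-SVP, in electronic energy in the gas phase, raises the barrier, counted from the minimum at the reactant end of the path, by 3.1 kcal/mol.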